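Read off the labelled reaction `N#C[C-:6]([N+:9](C1CC1)=[CH2:2])[C:1](C(F)F)=[O:4]>>N#C[C:6]1=[C:1](C(F)F)[O:4][CH2:2][N:9]1C1CC1`, one bond has to be made, C2-O4, and none has to be broken outright. The rest of the change lies in bond orders as drawn. C1-O4 drops to a single bond, N9-C2 drops to a single bond, and C6-C1 rises to a double bond. In the reactant, C6 carries the cyano group and a formal negative charge, N9 carries the cyclopropyl group and a formal positive charge, and C1 bears the difluoromethyl group. The new ring has five members: C6, C1, O4, C2 and N9.

As drawn, from left to right, this step is a ring closure of an acyl azomethine ylide to a 4-oxazoline.

The saddle point and the minima on both sides were optimised at B3LYP-D3(BJ)/def2-SVP, and every other level here is a single point on those structures. How high does each level place this saddle point above the reactant? And how far do the numbers differ from level to level? For what follows, the level is B3LYP-D3(BJ)/def2-SVP in the gas phase, the energies are given in electronic energy and a barrier is counted from the reactant at its lowest located minimum, unless something else is named.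

The level of the geometry itself assigns the step a barrier that comes to 10.6 kcal/mol in electronic energy above the reactant at its lowest located minimum at B3LYP-D3(BJ)/def2-SVP in the gas phase. The first single point yields a barrier that comes to 11.3 kcal/mol in electronic energy above the reactant at its lowest located minimum at M06-2X/6-31G(d)//B3LYP-D3(BJ)/def2-SVP in the gas phase. Exchanging the basis set alone leads to a barrier that comes to 12.0 kcal/mol in electronic energy above the reactant at its lowest located minimum at M06-2X/def2-TZVP//B3LYP-D3(BJ)/def2-SVP in the gas phase. The next functional, on the basis set of the geometry's own level, gives a barrier that comes to 9.3 kcal/mol in electronic energy above the reactant at its lowest located minimum at PBE0-D3(BJ)/def2-SVP//B3LYP-D3(BJ)/def2-SVP in the gas phase. That basis set also carries a barrier that comes to 9.7 kcal/mol in electronic energy above the reactant at its lowest located minimum at ωB97X-D/def2-SVP//B3LYP-D3(BJ)/def2-SVP in the gas phase. The final single point returns a barrier that comes to 9.3 kcal/mol in electronic energy above the reactant at its lowest located minimum at ωB97M-V/def2-TZVP//B3LYP-D3(BJ)/def2-SVP in the gas phase.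

Now the product against the reactant, in the same order of levels. The geometry's own level has a reaction energy that comes to -3.3 kcal/mol in electronic energy between the reactant and the product, each at its lowest located minimum at B3LYP-D3(BJ)/def2-SVP in the gas phase. Next comes a reaction energy that comes to -8.4 kcal/mol in electronic energy between the reactant and the product, each at its lowest located minimum at M06-2X/6-31G(d)//B3LYP-D3(BJ)/def2-SVP in the gas phase. The exchanged basis set gives a reaction energy that comes to -7.3 kcal/mol in electronic energy between the reactant and the product, each at its lowest located minimum at M06-2X/def2-TZVP//B3LYP-D3(BJ)/def2-SVP in the gas phase. The calculation then has a reaction energy that comes to -7.7 kcal/mol in electronic energy between the reactant and the product, each at its lowest located minimum at PBE0-D3(BJ)/def2-SVP//B3LYP-D3(BJ)/def2-SVP in the gas phase. After that stands a reaction energy that comes to -8.1 kcal/mol in electronic energy between the reactant and the product, each at its lowest located minimum at ωB97X-D/def2-SVP//B3LYP-D3(BJ)/def2-SVP in the gas phase. The series closes with a reaction energy that comes to -8.4 kcal/mol in electronic energy between the reactant and the product, each at its lowest located minimum at ωB97M-V/def2-TZVP//B3LYP-D3(BJ)/def2-SVP in the gas phase.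

What separates each barrier from that of the geometry's own level? Taking the levels once again in turn, going from B3LYP-D3(BJ)/def2-SVP to M06-2X/6-31G(d)//B3LYP-D3(BJ)/def2-SVP, in electronic energy in the gas phase, moves the barrier, counted from the reactant at its lowest located minimum, by 0.7 kcal/mol: the two values count as about the same. With the exchanged basis set, going from B3LYP-D3(BJ)/def2-SVP to M06-2X/def2-TZVP//B3LYP-D3(BJ)/def2-SVP, in electronic energy in the gas phase, raises the barrier, counted from the reactant at its lowest located minimum, by 1.4 kcal/mol. For the next functional, going from B3LYP-D3(BJ)/def2-SVP to PBE0-D3(BJ)/def2-SVP//B3LYP-D3(BJ)/def2-SVP, in electronic energy in the gas phase, lowers the barrier, counted from the reactant at its lowest located minimum, by 1.3 kcal/mol. On the same basis set, going from B3LYP-D3(BJ)/def2-SVP to ωB97X-D/def2-SVP//B3LYP-D3(BJ)/def2-SVP, in electronic energy in the gas phase, moves the barrier, counted from the reactant at its lowest located minimum, by 0.9 kcal/mol: the two values count as about the same. Finally, going from B3LYP-D3(BJ)/def2-SVP to ωB97M-V/def2-TZVP//B3LYP-D3(BJ)/def2-SVP, in electronic energy in the gas phase, lowers the barrier, counted from the reactant at its lowest located minimum, by 1.3 kcal/mol.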